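In `Clc1cccc(/[CH:5]=[CH:8]/[CH2:6][N:4]=[N+:7]=[N-:9])c1>>Clc1cccc([C@H:5]([N:9]=[N+:7]=[N-:4])[CH:8]=[CH2:6])c1`, N9-C5 forms and N4-C6 breaks. The step drawn here, read from left to right, is a [3,3]-sigmatropic shift of an allylic azide (Winstein rearrangement). The reactant is an open-chain molecule built on the three carbons C5, C8 and C6. C5 bears one hydrogen and a phenyl ring with a chlorine meta to the point of attachment, and a double bond drawn trans joins it to C8. C8 bears one hydrogen and is linked by a single bond to C6, a methylene carbon. C6 holds an azide chain through N4; the chain runs N4, N7, N9, with the positive formal charge on N7 and the negative formal charge on N9, its free end. The product is an isomer of the reactant. C5 is now a stereocentre, drawn in one configuration, with four different partners: hydrogen, the aryl ring, C8 and N9. C5-C8 drops to a single bond and C6-C8 rises to a double bond. C6 is now the methylene end of a vinyl group on C5. The azide chain is attached through N9, and N4 is its free end, with the negative formal charge. All energies are electronic energies in the gas phase; the geometries come from B3LYP-D3(BJ)/def2-SVP and stay the same at both levels; reaction energies are differences between the reactant and the product, each at its lowest located minimum. This step's reaction energy reads 3.2 kcal/mol at M06-2X/def2-TZVP and 2.5 kcal/mol at ωB97M-V/def2-TZVP; that is a shift of -0.7 kcal/mol. In this class, with 108 steps counted, shifts run from -1.0 kcal/mol to -0.1 kcal/mol in eight cases of ten, with a median of -0.7 kcal/mol; among those counted, this step lies inside that span. As to a further step of the class, the class's rule gives that step's reaction energy at ωB97M-V/def2-TZVP as the one at M06-2X/def2-TZVP less 0.7 kcal/mol; 0.6 kcal/mol is the margin (how far that span reaches from its median); that margin is on the change of level alone. Worked on this step, 3.2 kcal/mol less 0.7 kcal/mol makes 2.5 kcal/mol: the value at ωB97M-V/def2-TZVP, to the tenth.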